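In `c1ccc([C:8](/[CH:3]=[CH:6]\[CH3:1])=[O:4])cc1>>c1ccc(/[C:8](=[CH:3]/[CH:6]=[CH2:1])[OH:4])cc1` I have one bond to make and one to break: H1-O4 forms and H1-C1 breaks. As drawn, from left to right, this step is a [1,5] sigmatropic shift of hydrogen from a methyl group, cis to the carbonyl group, to the oxygen of an enone or enal, giving a dienol.

I read the rest off the drawing. C1 starts as a methyl carbon on C6 and ends as a methylene end. So C1-C6 rises to a double bond. C6-C3 drops to a single bond. C3-C8 rises to a double bond. C8-O4 drops to a single bond. The phenyl ring on C8 is drawn alike on both sides. H1 has to get from C1 to O4, and that is the whole of the drawn change.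

Now I need numbers. The saddle point and the minima on both sides were optimised at B3LYP-D3(BJ)/def2-SVP. Every other level here is a single point on those geometries. So I have three questions. How far does each level's barrier lie from that of the geometry's own level? How high is the barrier at each level? What does the reaction energy come to at each level? The setting, unless another is named: electronic energy, B3LYP-D3(BJ)/def2-SVP, the gas phase, with a barrier measured from the reactant at its lowest located minimum.

I begin with the shifts and take them one at a time. First, going from B3LYP-D3(BJ)/def2-SVP to B3LYP/6-31G(d)//B3LYP-D3(BJ)/def2-SVP, in electronic energy in the gas phase, raises the barrier, counted from the reactant at its lowest located minimum, by 4.2 kcal/mol. Then, going from B3LYP-D3(BJ)/def2-SVP to M06-2X/6-31G(d)//B3LYP-D3(BJ)/def2-SVP, in electronic energy in the gas phase, raises the barrier, counted from the reactant at its lowest located minimum, by 4.9 kcal/mol. I note the third: going from B3LYP-D3(BJ)/def2-SVP to M06-2X/def2-TZVP//B3LYP-D3(BJ)/def2-SVP, in electronic energy in the gas phase, raises the barrier, counted from the reactant at its lowest located minimum, by 2.1 kcal/mol. The fourth is next: going from B3LYP-D3(BJ)/def2-SVP to ωB97M-V/def2-TZVP//B3LYP-D3(BJ)/def2-SVP, in electronic energy in the gas phase, raises the barrier, counted from the reactant at its lowest located minimum, by 3.0 kcal/mol. One remains: going from B3LYP-D3(BJ)/def2-SVP to ωB97X-D/def2-SVP//B3LYP-D3(BJ)/def2-SVP, in electronic energy in the gas phase, raises the barrier, counted from the reactant at its lowest located minimum, by 2.4 kcal/mol.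

Now the barriers themselves, in that same order, with the geometry's own level at the head. On the geometries optimised at B3LYP-D3(BJ)/def2-SVP, the saddle point's and those of the minima on both sides, the barrier in electronic energy above the reactant at its lowest located minimum in the gas phase comes to 27.4 kcal/mol at B3LYP-D3(BJ)/def2-SVP, 31.6 kcal/mol at B3LYP/6-31G(d), 32.3 kcal/mol at M06-2X/6-31G(d), 29.5 kcal/mol at M06-2X/def2-TZVP, 30.4 kcal/mol at ωB97M-V/def2-TZVP and 29.8 kcal/mol at ωB97X-D/def2-SVP.

That leaves the two ends of the path, reactant and product. I keep the same order and again open with the geometry's own level. The calculation gives a reaction energy that comes to 9.9 kcal/mol between the reactant and the product, each at its lowest located minimum, in electronic energy at B3LYP-D3(BJ)/def2-SVP in the gas phase. I write down a reaction energy that comes to 14.5 kcal/mol between the reactant and the product, each at its lowest located minimum, in electronic energy at B3LYP/6-31G(d)//B3LYP-D3(BJ)/def2-SVP in the gas phase. Then comes a reaction energy that comes to 12.9 kcal/mol between the reactant and the product, each at its lowest located minimum, in electronic energy at M06-2X/6-31G(d)//B3LYP-D3(BJ)/def2-SVP in the gas phase. Next stands a reaction energy that comes to 7.2 kcal/mol between the reactant and the product, each at its lowest located minimum, in electronic energy at M06-2X/def2-TZVP//B3LYP-D3(BJ)/def2-SVP in the gas phase. I add a reaction energy that comes to 9.9 kcal/mol between the reactant and the product, each at its lowest located minimum, in electronic energy at ωB97M-V/def2-TZVP//B3LYP-D3(BJ)/def2-SVP in the gas phase. And I end the list on a reaction energy that comes to 11.4 kcal/mol between the reactant and the product, each at its lowest located minimum, in electronic energy at ωB97X-D/def2-SVP//B3LYP-D3(BJ)/def2-SVP in the gas phase.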